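Start with the bonds: in `[CH:2]#[N+:5][NH-:7].FC(F)(F)[C:8]#[N:3]>>FC(F)(F)[c:8]1[nH:7][n:5][cH:2][n:3]1`, what has to be made and what has to be broken? The step drawn here, read from left to right, is a 1,3-dipolar cycloaddition of a nitrile imine to a nitrile. You have two new bonds to make, C2-N3 and N7-C8. And what breaks? Nothing comes apart completely: C2-N5 and N3-C8 are triple bonds on the left and ring bonds on the right. What are you looking at on the left? One molecule is the three-atom chain C2, N5, N7, with a formal positive charge on N5 and a formal negative charge on N7; C2 and N7 each bear one hydrogen. The other is a nitrile, with N3 triple-bonded to C8 and the trifluoromethyl group on C8. And on the right? You have one neutral molecule, a triazole: a five-membered ring running C2, N3, C8, N7, N5, with three nitrogens and two carbons. The comparison is of electronic energies in the gas phase; a reaction energy is the difference between the separate, relaxed molecules of the two sides; one set of geometries, optimised at B3LYP-D3(BJ)/def2-SVP, serves both levels. From B3LYP/def2-SVP to B3LYP-D3(BJ)/def2-SVP this step's reaction energy goes from -86.7 kcal/mol to -90.4 kcal/mol: the reaction energy shifts by -3.7 kcal/mol. In this class, with 63 steps counted, the median shift is -6.2 kcal/mol and eight of ten fall between -7.2 kcal/mol and -4.5 kcal/mol; among those counted, this step lies over that span. For a further step of this class, the estimate of the reaction energy at B3LYP-D3(BJ)/def2-SVP is the value at B3LYP/def2-SVP less 6.2 kcal/mol, with a margin of 1.7 kcal/mol, as far as that span reaches from the median; what the margin covers is the shift's spread among the counted steps, not the error of either level. For this step the rule yields -86.7 kcal/mol less 6.2 kcal/mol, that is -92.9 kcal/mol, against -90.4 kcal/mol at B3LYP-D3(BJ)/def2-SVP, a gap of 2.5 kcal/mol, outside the margin.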